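A student asks: given `COC(=O)/[CH:3]=[CH:4]/C(=O)c1ccc2c(c1)CCO2.C1[CH:7]=[CH:2][CH:9]=[CH:5]1.FC(F)(F)c1cc(NC(=S)NC2CCCCC2)cc(C(F)(F)F)c1>>COC(=O)[C@@H:3]1[C@@H:4](C(=O)c2ccc3c(c2)CCO3)[C@@H:5]2C[C@H:7]1[CH:2]=[CH:9]2.FC(F)(F)c1cc(NC(=S)NC2CCCCC2)cc(C(F)(F)F)c1`, which bonds have to change, and what is the barrier?

Read the bonds off the drawing. C3-C7 forms and C4-C5 forms. C3-C4 becomes single, C7-C2 becomes single, and C9-C5 becomes single, while C2-C9 becomes double. The drawing shows a Diels-Alder reaction of an unsaturated carbonyl compound with a thiourea beside it.

Now the groups beside those atoms. C3 carries the methyl ester group. C4 carries a carbonyl group, and that carbonyl carbon is bonded to a benzene ring fused to a five-membered ring that holds an oxygen. In the cyclopentadiene, a methylene carbon joins C5 and C7. The aryl cyclohexyl thiourea stands on both sides of the arrow, drawn unchanged. Energies and geometries come from the neural network potential OrbMol v2. The potential stands in for ωB97M-V/def2-TZVPD. Geometries and energies both include a correction from a small network taught on similar steps at the potential's target DFT level.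

That leaves several open questions. Of the two new bonds, which is the longer at the saddle point? C4-C5 at the saddle, 2.23 Å, is longer than C3-C7, 2.15 Å. Set beside that picture, the computation shows a C3-C7 length of 1.57 Å in the path's last minimum and a C4-C5 distance of 1.55 Å in the path's last minimum.

How far has each bond changed at the transition state? Here, GFN2-xTB supplied the bond orders, of Wiberg's kind. The new bonds show a C3-C7 bond order of 0.35 at the saddle and a C4-C5 bond order of 0.29. On the substrate side stands a C3-C4 bond order of 1.41. The cyclopentadiene ring shows a C7-C2 bond order of 1.42, a C2-C9 bond order of 1.42 and a C9-C5 bond order of 1.45.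

Now for your second question: how high is the barrier, and where does the step finish? For the energies, the scale is gas-phase electronic energy, from the path's first minimum; at the start of the path the molecules lie together as a single complex. The computation finds a 15.1 kcal/mol barrier. As computed, the step closes with an energy of reaction of -25.1 kcal/mol between the path's two minima, the products staying together as one complex. The barrier counts from a single arrangement and conformer of the partners, and a lower one is not ruled out. The drawing leaves out a hydrogen bond from a hydrogen on nitrogen of the aryl cyclohexyl thiourea to a carbonyl oxygen (two bonds from C4), present at all three points.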